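Take the step as drawn: `C/[N:4]=[CH:8]/[O:7][c:5]1ncc(-c2ccccc2Cl)cn1>>C[N:4]([CH:8]=[O:7])[c:5]1ncc(-c2ccccc2Cl)cn1`. What sits on the reacting atoms? N4 carries a methyl group and is double-bonded to C8, a carbon with one hydrogen. C8 is singly bonded to O7, and O7 is bonded to C5. C5 is a ring carbon flanked by the two ring nitrogens, and the ring carbon opposite C5 bears a chlorophenyl group. As drawn, from left to right, this step is a Chapman rearrangement. What has to change? C5-N4 forms and C5-O7 breaks. C8-N4 drops to a single bond and O7-C8 rises to a double bond, leaving a formyl group on N4, which keeps its methyl group.

The saddle point between these structures and the minima on both sides were optimised at B3LYP-D3(BJ)/def2-SVP in the gas phase. Every other level in this account is a single point on those optimised structures. Two things stay open. How high is the barrier at each level, and how far do the numbers differ from one level to the next? And what reaction energy belongs to each level? Unless the sentence names something else, read every energy as electronic energy at B3LYP-D3(BJ)/def2-SVP in the gas phase and every barrier as measured from the reactant at its lowest located minimum.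

The level of the optimisation comes first, and the calculation finds a 33.6 kcal/mol barrier above the reactant at its lowest located minimum, in electronic energy at B3LYP-D3(BJ)/def2-SVP in the gas phase. What comes out for the first single point? Here the step carries a 34.7 kcal/mol barrier above the reactant at its lowest located minimum, in electronic energy at B3LYP/6-31G(d)//B3LYP-D3(BJ)/def2-SVP in the gas phase. One number answers for one level alone, and the same question goes to each level that remains. The next single point brings a 37.0 kcal/mol barrier above the reactant at its lowest located minimum, in electronic energy at M06-2X/6-31G(d)//B3LYP-D3(BJ)/def2-SVP in the gas phase. A change of basis set then brings a 36.5 kcal/mol barrier above the reactant at its lowest located minimum, in electronic energy at M06-2X/6-311+G(d,p)//B3LYP-D3(BJ)/def2-SVP in the gas phase. Two levels remain. One of them yields a 34.1 kcal/mol barrier above the reactant at its lowest located minimum, in electronic energy at ωB97X-D/6-311+G(d,p)//B3LYP-D3(BJ)/def2-SVP in the gas phase. The other yields a 34.7 kcal/mol barrier above the reactant at its lowest located minimum, in electronic energy at ωB97M-V/def2-TZVP//B3LYP-D3(BJ)/def2-SVP in the gas phase.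

Now the reaction energies, in the same order. The optimisation level assigns the step a -28.3 kcal/mol reaction energy between the reactant and the product, each at its lowest located minimum, in electronic energy at B3LYP-D3(BJ)/def2-SVP in the gas phase. The first single point carries a -24.8 kcal/mol reaction energy between the reactant and the product, each at its lowest located minimum, in electronic energy at B3LYP/6-31G(d)//B3LYP-D3(BJ)/def2-SVP in the gas phase. Next stands a -25.1 kcal/mol reaction energy between the reactant and the product, each at its lowest located minimum, in electronic energy at M06-2X/6-31G(d)//B3LYP-D3(BJ)/def2-SVP in the gas phase. Then comes a -25.3 kcal/mol reaction energy between the reactant and the product, each at its lowest located minimum, in electronic energy at M06-2X/6-311+G(d,p)//B3LYP-D3(BJ)/def2-SVP in the gas phase. The last two entries are a -27.0 kcal/mol reaction energy between the reactant and the product, each at its lowest located minimum, in electronic energy at ωB97X-D/6-311+G(d,p)//B3LYP-D3(BJ)/def2-SVP in the gas phase, and then a -24.2 kcal/mol reaction energy between the reactant and the product, each at its lowest located minimum, in electronic energy at ωB97M-V/def2-TZVP//B3LYP-D3(BJ)/def2-SVP in the gas phase.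

How far does each barrier stand from the value at the level of the optimisation? Taking the levels in the same order, set against B3LYP-D3(BJ)/def2-SVP, B3LYP/6-31G(d)//B3LYP-D3(BJ)/def2-SVP raises the barrier, counted from the reactant at its lowest located minimum, by 1.1 kcal/mol; both barriers are in electronic energy in the gas phase. For the next one, set against B3LYP-D3(BJ)/def2-SVP, M06-2X/6-31G(d)//B3LYP-D3(BJ)/def2-SVP raises the barrier, counted from the reactant at its lowest located minimum, by 3.4 kcal/mol; both barriers are in electronic energy in the gas phase. With the basis set changed, set against B3LYP-D3(BJ)/def2-SVP, M06-2X/6-311+G(d,p)//B3LYP-D3(BJ)/def2-SVP raises the barrier, counted from the reactant at its lowest located minimum, by 2.9 kcal/mol; both barriers are in electronic energy in the gas phase. Next in line, set against B3LYP-D3(BJ)/def2-SVP, ωB97X-D/6-311+G(d,p)//B3LYP-D3(BJ)/def2-SVP moves the barrier, counted from the reactant at its lowest located minimum, by 0.5 kcal/mol: the two values count as about the same; both barriers are in electronic energy in the gas phase. Finally, set against B3LYP-D3(BJ)/def2-SVP, ωB97M-V/def2-TZVP//B3LYP-D3(BJ)/def2-SVP raises the barrier, counted from the reactant at its lowest located minimum, by 1.1 kcal/mol; both barriers are in electronic energy in the gas phase.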